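Draw the two partners side by side and look at what hangs on the reacting carbons. The diene `FC(F)(F)[C:8]([CH:6]=[CH2:3])=[CH2:7]` carries its trifluoromethyl group on C8, an inner carbon of the diene, with the methylene end C7 right beside it. The other end of the diene is the methylene C3, joined through C6, which bears only hydrogen. The dienophile `CN(C)C(=O)[CH:9]=[CH2:2]` has the dimethylamide group on C9, and its other alkene carbon, C2, is a bare methylene end.

Both diene ends must bond to the two alkene carbons, and there are two ways to pair them. In the meta pairing C3-C2 forms and C7-C9 forms, as in this endo meta reaction: `FC(F)(F)[C:8]([CH:6]=[CH2:3])=[CH2:7].CN(C)C(=O)[CH:9]=[CH2:2]>>CN(C)C(=O)[C@@H:9]1[CH2:7][C:8](C(F)(F)F)=[CH:6][CH2:3][CH2:2]1`. In the para pairing C3-C9 forms and C7-C2 forms, as in this exo para reaction: `FC(F)(F)[C:8]([CH:6]=[CH2:3])=[CH2:7].CN(C)C(=O)[CH:9]=[CH2:2]>>CN(C)C(=O)[C@H:9]1[CH2:3][CH:6]=[C:8](C(F)(F)F)[CH2:7][CH2:2]1`. Either way C6-C8 rises to a double bond, while C3-C6, C8-C7 and C2-C9 each drop to a single bond. Each pairing can go endo or exo, which gives four paths from the same two molecules: endo meta, exo para, exo meta and endo para. In all four the reacting atoms form a ring of six atoms at the transition state.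

Before any numbers, what do the structures suggest? From the structures one would expect the trifluoromethyl group to drain density from the diene, most of all near C7 and C6. The forecaster reasoned that the bond to C2 would lead and that it should form at C3, the diene end remote from the group. The forecaster expected that this bias would outweigh the mild penalty of setting C9 beside C8 and that meta would come out ahead of para by a small margin. The forecaster thought that the carbonyl over the diene would give an attraction that puts endo below exo within each pairing. The forecaster expected that this gap would be a little larger than the meta-para gap. The forecaster judged that the barriers would rise from endo meta through endo para and exo meta to exo para.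

What follows is electronic energy at ωB97M-V/def2-TZVP on geometries from B3LYP-D3(BJ)/def2-SVP in the gas phase wherever nothing else is named, with each barrier counted from the separated molecules. On the four barriers, the blind forecast that the barriers would rise in the order the endo meta path, the endo para path, the exo meta path and the exo para path does not hold: in rising order of the barrier in electronic energy above the separated molecules at ωB97M-V/def2-TZVP//B3LYP-D3(BJ)/def2-SVP in the gas phase: the exo meta path, 13.2 kcal/mol, and the exo para path, 13.6 kcal/mol, and the endo meta path, 13.7 kcal/mol, about the same; the endo para path, 14.8 kcal/mol.

Take the pairs one at a time. The barrier in electronic energy above the separated molecules at ωB97M-V/def2-TZVP//B3LYP-D3(BJ)/def2-SVP in the gas phase of the endo meta path and that of the exo meta path lie 0.5 kcal/mol apart, which counts as about the same. Turning to the two exo paths, the barrier in electronic energy above the separated molecules at ωB97M-V/def2-TZVP//B3LYP-D3(BJ)/def2-SVP in the gas phase of the exo meta path and that of the exo para path lie 0.4 kcal/mol apart, which counts as about the same, and the exo meta path and the exo para path lie too close to name a winner. For the remaining path, the barrier in electronic energy above the separated molecules at ωB97M-V/def2-TZVP//B3LYP-D3(BJ)/def2-SVP in the gas phase of the endo para path lies 1.6 kcal/mol above that of the exo meta path.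

The next question is how the bonds look at each transition state. Bond orders are Wiberg bond orders in the IAO basis and charges are IAO charges, at B3LYP-D3(BJ)/def2-SVP. The transition state is early in all four paths.

Start with the meta pairing, where C3-C2 and C7-C9 are the two new bonds. C3-C2 at the transition state of the endo meta path, 2.15 Å, is shorter than C7-C9, 2.41 Å. The exo version of that pairing carries the same two new bonds, and C7-C9 at the transition state of the exo meta path, 2.39 Å, is longer than C3-C2, 2.15 Å.

In the para pairing the new bonds are C3-C9 and C7-C2. C3-C9 at the transition state of the exo para path, 2.47 Å, is longer than C7-C2, 2.08 Å, and C7-C2 is further along than C3-C9 at the transition state of the exo para path. The endo version reads the same way: C3-C9 at the transition state of the endo para path, 2.48 Å, is longer than C7-C2, 2.10 Å, and C7-C2 is further along than C3-C9 at the transition state of the endo para path.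

The charges on the two alkene carbons can be read across the paths. At the carbon bearing the dimethylamide group, the meta pairing shows -0.19 e on C9 at the transition state of the endo meta path and -0.20 e on C9 at the transition state of the exo meta path. The para pairing shows -0.19 e on C9 at the transition state of the exo para path and -0.19 e on C9 at the transition state of the endo para path. At the methylene end, the meta pairing shows -0.24 e on C2 at the transition state of the endo meta path and -0.23 e on C2 at the transition state of the exo meta path. The para pairing shows -0.24 e on C2 at the transition state of the exo para path and -0.24 e on C2 at the transition state of the endo para path.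

Last come the ring products themselves. Across the four paths, in rising order of the reaction energy in electronic energy between the separate, relaxed molecules of the two sides at ωB97M-V/def2-TZVP//B3LYP-D3(BJ)/def2-SVP in the gas phase: the endo para path, -51.5 kcal/mol, and the exo para path, -51.5 kcal/mol, and the endo meta path, -51.3 kcal/mol, and the exo meta path, -50.7 kcal/mol, about the same.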